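A: The groups first, in `c1cc(Nc2c3cc(c(OCC)cc3ncn2)NC(=O)[C:2](=[CH2:1])F)cc(C)c1Oc1ncn2c(c1)nnc2.C[CH:4]C>>c1nnc2cc(Oc3ccc(Nc4c5cc(c(cc5ncn4)OCC)NC(=O)[C:2]([CH2:1][CH:4](C)C)F)cc3C)ncn12`: C2 carries a fluorine and the carbonyl of an amide, C1 is a terminal methylene with two hydrogens, and C4 carries two methyl groups, one hydrogen and the odd electron of the isopropyl radical. The amide nitrogen stands on a benzene ring that also bears an ethoxy group.

B: Which bonds change as drawn?

A: One bond forms, C1-C4, between the radical carbon and the methylene. C1-C2 drops to a single bond. In the product the odd electron is drawn on C2, beside the fluorine and the carbonyl. The change drawn is an attack of a carbon radical on the unsubstituted end of an alkene that bears a carbonyl group.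

B: So C2 forms no new bond. How far apart are C1 and C4 in the transition state, and how long is C1-C2 there?

A: The transition state has C1-C4 at 2.40 Å in the transition state, beside C1-C2 measuring 1.33 Å at the saddle point.

B: And the structures on either side of it?

A: The optimised geometries have C1-C2 at 1.32 Å at the reactant end of the path, then C1-C2 measuring 1.47 Å at the path's end beside C1-C4 at 1.55 Å at the product end.

B: How high is the barrier?

A: For the energies, numbers mean gas-phase free energy (low modes treated after Grimme, 1 atm and 298 K), measured from the complex of the two partners. The origin of the coordinates and energies is the neural network potential OrbMol v2. Reaching the transition state costs a 3.7 kcal/mol barrier. The barrier starts from one conformer and arrangement of the partners, and a lower one may exist.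

B: And where does the step finish in energy?

A: The calculation yields a reaction energy of -25.3 kcal/mol between the two end minima. The potential stands in for ωB97M-V/def2-TZVPD.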